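Let us start at the board with the ring of atoms in which the bonds change, and for that we write out the step: `N#C[C:7]([CH:6]=[CH2:9])=[CH2:2].CC(=O)[C:5]#[CH:8]>>CC(=O)[C:5]1=[CH:8][CH2:9][CH:6]=[C:7](C#N)[CH2:2]1`. At the saddle point the reacting atoms form a ring of six atoms: C2, C7, C6, C9, C8 and C5. We walk round it slowly. C7 carries the cyano group, and C5 carries the acetyl group. C2 and C9 are the two methylene ends of the nitrile, and the alkyne offers C5 and C8.

Two bonds form, C9-C8 and C2-C5. C6-C7 rises to a double bond, while C9-C6 and C7-C2 each drop to a single bond. C8-C5, a triple bond on the left of the arrow, is a double bond on the right. The drawn product holds a six-membered ring. As drawn, from left to right, this step is a Diels-Alder reaction with an alkyne as the dienophile. Turning an acyl group about its bond to the alkyne carbon can give more than one saddle point, and only one of them is given here, so its barrier is not shown to be the lowest; in a check of twelve reactions of ester and ketone alkynes (b3lyp-d3bj with def2-svp, three starts each, one group turned) two or three were found, the next about as high as the lowest on ten.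

We now need to say where our structures come from. The geometries of this saddle point and of the minima on both sides come from an optimisation at B3LYP-D3(BJ)/def2-SVP, and each other level we take up is a single point on those geometries. The setting, unless another is named: electronic energy, B3LYP-D3(BJ)/def2-SVP, the gas phase, with a barrier measured from the separated molecules.

So we put our questions on the board. How high is the barrier for this saddle point? How far does that number differ from level to level? And how much energy lies between the two sides of the arrow?

We begin with the shifts, taking the other levels one at a time. With B3LYP-D3(BJ)/def2-SVP as the reference, M06-2X/6-311+G(d,p)//B3LYP-D3(BJ)/def2-SVP gives a barrier, counted from the separated molecules, that is 4.1 kcal/mol higher, in electronic energy in the gas phase. Then we turn to the remaining level. With B3LYP-D3(BJ)/def2-SVP as the reference, PBE0-D3(BJ)/def2-SVP//B3LYP-D3(BJ)/def2-SVP gives a barrier, counted from the separated molecules, that is 1.7 kcal/mol lower, in electronic energy in the gas phase.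

With both shifts written down, we can ask for the barriers themselves, in the same order of levels. Keeping the structures of the saddle point and of the minima on both sides as B3LYP-D3(BJ)/def2-SVP gave them, the barrier in electronic energy above the separated molecules in the gas phase is 11.0 kcal/mol at B3LYP-D3(BJ)/def2-SVP, 15.1 kcal/mol at M06-2X/6-311+G(d,p) and 9.3 kcal/mol at PBE0-D3(BJ)/def2-SVP.

One question remains, and it concerns the separate molecules on the left of the arrow and the product on the right. Our reference entry is a reaction energy that comes to -73.4 kcal/mol between the separate, relaxed molecules of the two sides, in electronic energy at B3LYP-D3(BJ)/def2-SVP in the gas phase. Next to it on the board stands a reaction energy that comes to -69.0 kcal/mol between the separate, relaxed molecules of the two sides, in electronic energy at M06-2X/6-311+G(d,p)//B3LYP-D3(BJ)/def2-SVP in the gas phase. The final entry is a reaction energy that comes to -83.9 kcal/mol between the separate, relaxed molecules of the two sides, in electronic energy at PBE0-D3(BJ)/def2-SVP//B3LYP-D3(BJ)/def2-SVP in the gas phase.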